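`C=C[C:4]#[N+:1][O-:5].O=C/[CH:7]=[CH:9]/C(F)(F)F`

The ring in which the bonds change holds five atoms at the transition state, C4, N1, O5, C7 and C9, in the step `C=C[C:4]#[N+:1][O-:5].O=C/[CH:7]=[CH:9]/C(F)(F)F>>C=C[C:4]1=[N:1][O:5][C@@H:7](C=O)[C@@H:9]1C(F)(F)F`. Three of these atoms come from the nitrile oxide on the left: C4, N1 and O5 in a row, with a vinyl group on C4. C4 and N1 share a triple bond as drawn, N1 bears a formal positive charge, and O5 bears a formal negative charge. The other two ring atoms, C7 and C9, are the carbons of the double bond in the second partner, where C7 carries a formyl group and C9 carries a trifluoromethyl group. The drawn product shows how the ends meet: C4 is bonded to C9, and O5 is bonded to C7. Two bonds therefore form in this step, C4-C9 and O5-C7. The triple bond of the nitrile oxide ends up as the double bond of the product, and the double bond of the second partner ends up as a single bond within the ring. The drawn product holds a five-membered ring with nitrogen and oxygen as neighbours. The one double bond in that ring lies between C4 and N1. The atoms of the drawn product carry no formal charges. C7 and C9 are stereocentres in the drawn product, each with one hydrogen. The vinyl group on C4, the formyl group on C7 and the trifluoromethyl group on C9 stay where they are and keep their own bonds. Every atom of both partners is found in the product, so nothing leaves in this step. At the transition state the carbonyl of the formyl group is s-cis to the reacting C7-C9 double bond. How high is the barrier to this ring closure?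

No structure was relaxed in a solvent: each number there rests on single points at the gas-phase geometries and is set against the gas phase; energies are electronic, at B3LYP-D3(BJ)/def2-SVP, the barrier counted from the complex of the two partners; 0.5 kcal/mol or less counts as about the same. The calculation finds for the ring closure a barrier of 12.2 kcal/mol in the gas phase. In the conductor-like model acetonitrile raises the barrier by 0.3 kcal/mol and toluene raises it by 0.2 kcal/mol: both count as about the same as in the gas phase. In SMD acetonitrile raises the barrier by 0.6 kcal/mol and toluene raises it by 0.8 kcal/mol. The two continuum models part most for toluene: SMD gives a barrier 0.6 kcal/mol higher than the conductor-like model. Charges are IAO charges. The labelled atoms are, as drawn, the carbon C4, the nitrogen N1 and the oxygen O5 of the nitrile oxide and the alkene carbons C7 and C9 of the second partner; at them the new bonds C4-C9 and O5-C7 form, C4-N1 drops to a double bond and C9-C7 drops to a single bond. At the transition state the labelled atoms bear about as much charge, signs aside, as at the reactant end of the path. In every 100 steps computed alike whose labelled atoms bear about as much charge, signs aside, at the transition state, acetonitrile in the conductor-like model lowers the barrier in 51, raises it in 16 and leaves it about the same in 33: this step belongs to the 33 with about the same barrier; in SMD acetonitrile raises this step's barrier.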